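How far along its path does the saddle point lie in this step, `Fc1ccc([NH2+:6][BH3-:7])cc1.[CH2:4]=[O:3]>>Fc1ccc([NH:6][BH2:7])cc1.[CH3:4][OH:3]`, and where does that place it among steps of its kind?

Two bonds have to form here, H6-O3 and H7-C4, and two have to break, H6-N6 and B7-H7. Let us read this straight from the drawing, atom by atom. H6 starts on N6 and ends on O3. H7 starts on B7 and ends on C4. Each of these two hydrogens changes partner, and each new partner belongs to the other molecule.

Now look at what carries those atoms. On the left stand the amine borane `[BH3-:7][NH2+:6]c1ccc(F)cc1` and formaldehyde `[CH2:4]=[O:3]`. In the amine borane, N6 bears four groups: B7, H6, a second hydrogen and a benzene ring. As drawn, N6 has a formal plus charge. B7 bears N6, H7 and two further hydrogens, and it has a formal minus charge. The benzene ring holds a fluorine atom on the carbon opposite the one attached to N6. In formaldehyde, C4 is doubly bonded to O3 and carries two hydrogens, and O3 carries nothing else.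

The step drawn here, read from left to right, is a transfer of two hydrogens from an amine borane to a carbonyl group.

Let us follow the atoms across the arrow to the products, `[BH2:7][NH:6]c1ccc(F)cc1` and methanol `[CH3:4][OH:3]`. O3 takes up H6 and C4 takes up H7, and in the same step C4-O3 drops to a single bond. In methanol, C4 therefore carries three hydrogens as well as O3, and O3 carries the former H6. On the other side, N6 keeps its second hydrogen and its benzene ring, and B7 keeps its two further hydrogens. The fluorine atom stays on its ring carbon. B7 and N6 are joined on both sides of the arrow, and the drawing gives them a single line each time. The formal charges on N6 and B7 are gone from the right-hand side, where both products are drawn neutral. No reacting atom carries a group beyond those hydrogens and the benzene ring on N6.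

At B3LYP-D3(BJ)/def2-SVP in the gas phase: electronic energies, counted from the complex of the two partners; a bond's progress is the share made of its change in Wiberg bond order between the path's two ends.

6.8 kcal/mol up to the saddle point, -24.0 kcal/mol from end to end of the path.

At the saddle point H6-O3 measures 1.41 Å (bond order 0.26), H7-C4 measures 1.42 Å (bond order 0.41), H6-N6 measures 1.12 Å (bond order 0.63) and B7-H7 measures 1.36 Å (bond order 0.54).

There the four forming and breaking bonds have come 34% of their way on the mean; in its class, 235 steps computed alike, the median is 38% and eight of ten lie between 34% and 40%: this step lies at the lower edge of that span, within a point of its end.

Up to a reaction energy of -17.5 kcal/mol, their median, these steps make up the more downhill half, with saddle points at a median of 36%; the other half at 39%: in this class the bonds have come less far at the saddle points of the more downhill steps; this step is of the more downhill half.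

Its class beside two others computed alike, in the order of their median reaction energies; each gives that median and the median of how far the bonds have come at the saddle points: a 1,3-dipolar cycloaddition of a nitrile sulfide to a nitrile, 61 steps: -51.8 kcal/mol, 19%; this step's class, 235 steps: -17.5 kcal/mol, 38%; an addition of a carboxylic acid to a carbodiimide over a ring of six, giving the O-acylisourea, 47 steps: -5.9 kcal/mol, 48%.

A next step of this step's class has 4 points to allow for around the class's median: eight of ten or more of its steps keep within that; less far the more downhill that next step is.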